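`[S:1]([N:6]1[C@@H:5]([CH2:3][CH2:7][CH2:4][C@@H:9]1[C:2]1(CC1)OC(=O)N1CCN(CC1)C(C)(CO)C)[CH:8](C)C)(c1ccc(cc1)Cl)(=O)=O`

The molecule holds four rings: a piperidine, a cyclopropane, a piperazine and a benzene ring, joined only through single-bonded links and none sharing an atom with another. C9 of the piperidine is bonded directly to C2 of the cyclopropane. C2 also bears the oxygen of a carbamate, whose carbonyl carbon sits on a piperazine nitrogen. The other piperazine nitrogen carries a quaternary carbon with a hydroxymethyl group. N6 of the piperidine is bonded to S1 of a sulfonyl group, and S1 leads to the benzene ring, which has chlorine opposite the sulfur. `[S:1]([N:6]1[C@@H:5]([CH2:3][CH2:7][CH2:4][C@@H:9]1[C:2]1(CC1)OC(=O)N1CCN(CC1)C(C)(CO)C)[CH:8](C)C)(c1ccc(cc1)Cl)(=O)=O` The moving part is the piperidine ring itself, C5-C3-C7-C4-C9-N6, with an isopropyl group on C5 through C8. The step is a piperidine ring passing out of its chair. In the chair, C8 on C5 is equatorial, C2 on C9 is equatorial and S1 on N6 is axial. Both geometries and energies were obtained with a neural network potential named OrbMol v2.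

The forecaster began from a plain, unhindered ring of this kind and took its customary barrier and endpoint as the reference. It then judged this chair to be unrelaxed: C8 and C2 lay almost in the mean plane around N6, and the sulfonamide nitrogen, in wanting to flatten, pushed the sulfonyl group toward them. To escape that clash, it reasoned, N6 pyramidalised and S1 was forced axial, at a cost in lost conjugation between nitrogen and sulfur and in crowding against the axial hydrogens on C3 and C4. Twisting the ring, it thought, turned the substituents out of the plane around nitrogen and let N6 flatten, which released part of this strain and lowered both barrier and endpoint relative to the plain ring. Against that, it noted, bonds around C5 and C9 still eclipsed on the way up and the large groups had to pass each other, so the barrier stayed substantial. The distant carbamate and piperazine were allowed only a minor contribution through weak contacts. The forecaster committed to a moderately reduced barrier and a twist-boat only slightly above the start.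

From the chair the ring goes over to a twist-boat. Throughout the motion C8, C2 and S1 remain bonded to C5, C9 and N6, and the outer rings ride along as attached groups. The total pucker of the ring moves from 0.60 Å through 0.63 Å at the top to 0.79 Å. The potential mimics ωB97M-V/def2-TZVPD. The sum of the three bond angles at N6 goes from about 340° in the chair to 342° at the top and to about 345° in the twist-boat. The scale is gas-phase electronic energy, from the first minimum. The path from the chair crosses a saddle point 6.7 kcal/mol above the start. The path was followed from a single starting conformer. On the barrier the forecaster gave 8.0 kcal/mol, which is 1.3 kcal/mol too high. The step ends 5.1 kcal/mol above its start. The profile gives 1.6 kcal/mol for the reverse step. On the end minus the start the forecaster gave 2.5 kcal/mol, which is 2.6 kcal/mol too low. Whether this chair is the lower of the two was not computed. Other ways out of this chair, and the other chair, were not computed.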